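`Fc1cccc([C:8]([CH:5]=[C:10]=[O:1])=[O:3])c1.C[C:6]#[CH:9]>>C[c:6]1[c:10](=[O:1])[cH:5][c:8](-c2cccc(F)c2)[o:3][cH:9]1`

`C1CCC([C:8]([CH:5]=[C:10]=[O:1])=[O:3])C1.C[C:6]#[CH:9]>>C[c:6]1[c:10](=[O:1])[cH:5][c:8](C2CCCC2)[o:3][cH:9]1`

As drawn, from left to right, either reaction is a [4+2] cycloaddition of an alpha-oxoketene with an alkyne to a 4H-pyran-4-one.

The alkyne is the same in the 3-fluorophenyl member and the cyclopentyl member: propyne, with a methyl group on C6 and a hydrogen on the terminal carbon C9. The reacting chain of the alpha-oxoketene is the same too. The carbonyl oxygen O3 sits on C8, C8 is joined to C5, a carbon with one hydrogen, and C5 is doubly bonded to the ketene carbon C10, which carries O1. O3, C8, C5 and C10 are the four-atom part of the cycloaddition, and C6 and C9 are the two-atom part.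

Two bonds form: O3-C9 joins the carbonyl oxygen to the terminal alkyne carbon, and C10-C6 joins the ketene carbon to the methyl-bearing alkyne carbon. No bond breaks. C8-C5 rises to a double bond, O3-C8 drops to a single bond, C5-C10 drops to a single bond, and C9-C6 drops to a double bond.

The one group that changes is the one on C8. In the 3-fluorophenyl member it is a benzene ring with fluorine meta to C8; in the cyclopentyl member it is a saturated five-membered carbon ring, attached through one ring carbon. C8 forms no new bond itself, and it stands next to O3, which does.

Each product is a six-membered ring of O3, C8, C5, C10, C6 and C9. O3 is the ring oxygen, C10 is the ring ketone carbon bearing O1, C6 keeps the methyl group, and C8 keeps the changed group.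

The level and the medium stay the same throughout: B3LYP-D3(BJ)/def2-SVP, in the gas phase; each structure is optimised at B3LYP-D3(BJ)/def2-SVP, and the harmonic frequencies are computed on it at the same level; which barrier is the lower is said only for gaps over 1.0 kcal/mol; either member's barrier starts from the separated molecules; 298.15 K and 1 atm, ideal gas, are the conditions of the free energies; two freely moving molecules have become one body at the saddle point, which trades translation and rotation for vibration, and the free energy counts this trade where the electronic energy does not.

The 3-fluorophenyl member's barrier stands at 16.3 kcal/mol and the cyclopentyl member's at 18.1 kcal/mol in electronic energy, a gap of 1.8 kcal/mol with the 3-fluorophenyl member as the lower.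

For the 3-fluorophenyl member the barrier in free energy is 28.9 kcal/mol, for the cyclopentyl member it is 30.5 kcal/mol; the gap is 1.6 kcal/mol, and the lower barrier is the 3-fluorophenyl member's.

Going from electronic energy to free energy, the barrier of the 3-fluorophenyl member moves by +12.6 kcal/mol, that of the cyclopentyl member by +12.4 kcal/mol; the gap between the two, counted as the cyclopentyl member's barrier less the 3-fluorophenyl member's, changes from +1.8 kcal/mol to +1.6 kcal/mol, by 0.2 kcal/mol.

Among 299 counted pairs that 216 reactions of the class form, the sizes of the moves have these medians: 12.7 kcal/mol for a barrier, 0.5 kcal/mol for a gap; for eight of ten gaps the move is 0.8 kcal/mol or less; counted over the 196 pairs whose gap is called in electronic energy: the same order in free energy in 170, the other order in none, too close to call in 26; this pair is one of those counted.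

Turning to a further pair of the class, the gap in electronic energy stands for the gap in free energy, give or take 0.8 kcal/mol in eight cases of ten; a single barrier is another matter: its median move, 12.7 kcal/mol, is at least twice the gap's, 0.5 kcal/mol; how true the harmonic treatment is lies outside these numbers.

The gap of this pair moves by 0.2 kcal/mol, which lies within the 0.8 kcal/mol that covers eight cases of ten; the 3-fluorophenyl member has the lower barrier in electronic energy and in free energy alike: the order holds.

How often such an estimate holds was counted on some computed cases of the class; for further cases it may hold less often.

Outside that comparison, on the same geometries, the more reliable ωB97M-V/def2-TZVP gives electronic barriers of 24.6 kcal/mol for the 3-fluorophenyl member and 25.8 kcal/mol for the cyclopentyl member.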